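The ring in which the bonds change has five atoms, and the drawn reaction names them: `CC[CH:1]=[N+:9]=[N-:5].CC[C:4]#[CH:3]>>CC[C@@H:1]1[N:9]=[N:5][CH:3]=[C:4]1CC`. As drawn, from left to right, this step is a 1,3-dipolar cycloaddition of a diazo compound to an alkyne.

Read it the way you read any scheme on a whiteboard. C1 carries an ethyl group and a hydrogen and is bonded to N9, and N9 is bonded to N5. The alkyne offers C4, with the other ethyl group, and C3, with its hydrogen. Two bonds form: C1-C4 closes one side of the ring and N5-C3 closes the other. C1-N9 drops to a single bond, and C4-C3 ends up as a double bond.

Now come the questions a chemist planning this reaction brings to any computed barrier. How high is the climb to the saddle point? And when someone quotes that height, which number do they mean? One saddle point can carry several numbers, all correct, and what changes between them is the bookkeeping. So the convention has to be named before any figure goes on the board.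

The setting, unless another is named: electronic energy, ωB97M-V/def2-TZVP//B3LYP-D3(BJ)/def2-SVP, the gas phase, with a barrier measured from the separated molecules.

On that footing the calculation gives a 15.7 kcal/mol barrier above the separated molecules, in electronic energy at ωB97M-V/def2-TZVP//B3LYP-D3(BJ)/def2-SVP in the gas phase. That is the figure to set the others against, so walk through the kinds of energy one at a time.

The first correction brings a 16.8 kcal/mol barrier above the separated molecules, in electronic energy with zero-point energy at ωB97M-V/def2-TZVP//B3LYP-D3(BJ)/def2-SVP in the gas phase. Enthalpy is the next stop, with a 16.3 kcal/mol barrier above the separated molecules, in enthalpy at ωB97M-V/def2-TZVP//B3LYP-D3(BJ)/def2-SVP in the gas phase. Free energy comes next, and its figure is a 29.2 kcal/mol barrier above the separated molecules, in free energy (harmonic, 1 atm) at ωB97M-V/def2-TZVP//B3LYP-D3(BJ)/def2-SVP in the gas phase. Seen from the geometry level alone, the barrier, counted from the separated molecules, rises by 13.5 kcal/mol when free energy (harmonic, 1 atm) takes the place of electronic energy at B3LYP-D3(BJ)/def2-SVP in the gas phase. A change in the treatment of the low modes brings a 29.4 kcal/mol barrier above the separated molecules, in free energy (low modes after Grimme, 1 atm) at ωB97M-V/def2-TZVP//B3LYP-D3(BJ)/def2-SVP in the gas phase.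

One more choice remains. The standard state fixes the concentration at which each dissolved species is counted when a free energy is quoted, and for dissolved molecules that means a set number of moles per litre. Going over to that standard state brings a 27.3 kcal/mol barrier above the separated molecules, in free energy (harmonic, 1 M) at ωB97M-V/def2-TZVP//B3LYP-D3(BJ)/def2-SVP in the gas phase. The Grimme treatment on the same standard state brings a 27.5 kcal/mol barrier above the separated molecules, in free energy (low modes after Grimme, 1 M) at ωB97M-V/def2-TZVP//B3LYP-D3(BJ)/def2-SVP in the gas phase.

Where does the step lead? The ring closes to `CCC1=CN=N[C@H]1CC`. The path ends with a reaction energy that comes to -52.4 kcal/mol between the minima at the two ends of the path, in electronic energy at B3LYP-D3(BJ)/def2-SVP in the gas phase. The step shows a reaction energy that comes to -55.6 kcal/mol between the minima at the two ends of the path, in electronic energy at ωB97M-V/def2-TZVP//B3LYP-D3(BJ)/def2-SVP in the gas phase.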